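`N#Cc1ccc([C@@H:4]2[CH2:8][C:5](=O)[CH2:6]2)cc1`

Start with what sits on the reacting atoms, as drawn: C4 carries one hydrogen and an aryl ring, a benzene ring with a cyano group para to C4; C5 is the carbonyl carbon; C6 and C8 are methylene carbons, each bonded to both C4 and C5. The step as drawn: `N#Cc1ccc([C@@H:4]2[CH2:8][C:5](=O)[CH2:6]2)cc1>>N#Cc1ccc([CH:4]=[CH2:6])cc1.O=[C:5]=[CH2:8]`. The step drawn here, read from left to right, is a [2+2] cycloreversion of a cyclobutanone to a ketene and an alkene.

Notes on the reactant first. `N#Cc1ccc([CH:4]2[CH2:8][C:5](=O)[CH2:6]2)cc1` is a ketone whose carbonyl carbon belongs to a ring of four carbons. C4 and C5 are the two ring atoms that share no bond, so the aryl group stands on the ring carbon opposite the carbonyl. The benzene ring and the cyano group stay as they are on both sides of the arrow, and nothing on the list of changing bonds touches them. The carbonyl oxygen stays on C5.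

Now the bonds. Two ring bonds break: C8-C4 and C6-C5. These two share no atom, so the ring comes apart into two pieces of two carbons each, one holding C5 and C8, the other holding C4 and C6. C8-C5 rises to a double bond, and that gives the ketene `[CH2:8]=[C:5]=O`: C5 bears the oxygen and C8 and nothing else, and C8 is a terminal methylene. C4-C6 rises to a double bond, and that gives the alkene `[CH2:6]=[CH:4]c1ccc(C#N)cc1`: C4 bears its hydrogen and the aryl ring, and C6 is a terminal methylene.

On geometries from B3LYP-D3(BJ)/def2-SVP throughout: electronic energies in the gas phase, with barriers from the reactant at its lowest located minimum. The barrier of this step: 41.6 kcal/mol at B3LYP/def2-SVP; 40.7 kcal/mol at B3LYP-D3(BJ)/def2-SVP; the move, -0.9 kcal/mol. For that change the class's median is -0.8 kcal/mol over 43 steps computed alike; eight of ten lie between -1.3 kcal/mol and -0.3 kcal/mol; this step lies inside that span. In eight of ten or more of these steps the class's median, added to the barrier at B3LYP/def2-SVP, gave the barrier at B3LYP-D3(BJ)/def2-SVP to within 0.5 kcal/mol: on a next step of the class computed alike allow for that much. On this step itself 41.6 kcal/mol with the median added gives 40.8 kcal/mol, 0.1 kcal/mol from the 40.7 kcal/mol at B3LYP-D3(BJ)/def2-SVP: within that allowance; taken as it is, the barrier at B3LYP/def2-SVP misses that at B3LYP-D3(BJ)/def2-SVP by 0.9 kcal/mol; this step is one of the 43 steps counted.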